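What could the forecaster see, and what stayed hidden from it? It saw the structures and the bonds that change, and it saw no number of the calculation. The reaction as drawn is `[H]/[N:4]=[CH:5]/[CH:1]=[CH:2]\C.[CH4:8]>>C[CH:2](/[CH:1]=[CH:5]\[NH2:4])[CH3:8]`. Partner A is `[CH4:8]`, which bears H8 and C8, and partner B is `[H]/[N:4]=[CH:5]/[CH:1]=[CH:2]\C`, which bears C1, C2, N4 and C5.

The drawing can be read without any computer. In partner B, N4 is double-bonded to C5, C5 is joined to C1, and C1 is double-bonded to C2, which carries a methyl group. Partner A offers C8 with H8 on it. The product has C8 on C2 and the former H8 on N4. Two bonds form, C2-C8 and N4-H8, and C8-H8 breaks. N4-C5 drops to a single bond, C1-C5 rises to a double bond, and C2-C1 drops to a single bond. The six atoms C8, H8, N4, C5, C1 and C2 make up the ring of the transition state.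

Three things have to be known about this step: how high its barrier is, how long the changing bonds are at the transition state, and how far along that transition state stands. The forecaster reasoned that methane would be a very poor hydrogen donor, given a strong carbon-hydrogen bond. It judged that bending methane into the ring while stretching that bond would be the chief cost of the barrier. The forecaster thought that carbon-carbon bonding would develop late relative to the hydrogen transfer. The forming carbon-carbon bond was expected to be long. The hydrogen was expected to sit about midway between carbon and nitrogen. The forecaster argued that a strong nitrogen-hydrogen bond and a new carbon-carbon bond would make the step moderately exothermic. The forecaster concluded that such a step with a strongly distorted methane would have a central transition state.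

Now the calculation, and a sceptic's first question: is there a true saddle point for this change? The optimised structure has a single imaginary frequency of 1423i cm-1. What moves in that mode? C8-H8 makes up 52% of the stretching of the three forming and breaking bonds in the imaginary mode, N4-H8 makes up 47% of the stretching of the three forming and breaking bonds in the imaginary mode, and C2-C8 makes up 1% of the stretching of the three forming and breaking bonds in the imaginary mode. How many stages does the path have? The path runs in one stage.

How long is the forming carbon-carbon bond? The finished bond has a C2-C8 distance of 1.54 Å at the product end of the path, and the saddle point has a C2-C8 distance of 2.38 Å at the transition state. The forecast of 2.20 Å for C2-C8 is 0.18 Å shorter than the calculated value.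

And the migrating hydrogen, seen from nitrogen? The finished bond has an N4-H8 distance of 1.01 Å at the product end of the path, and the saddle point has an N4-H8 distance of 1.24 Å at the transition state. The forecast of 1.35 Å for N4-H8 is 0.11 Å longer than the calculated value. The bond being given up shows a C8-H8 distance of 1.10 Å at the reactant end of the path and then a C8-H8 distance of 1.47 Å at the transition state.

Distances do not yet say how far each bond has come. For that question, by bond order is meant the Wiberg bond order in the IAO basis, by charge the IAO charge, at B3LYP-D3(BJ)/def2-SVP. The saddle point carries a bond order of 0.34 for C2-C8 at the transition state, a bond order of 0.52 for N4-H8 and a bond order of 0.38 for C8-H8. Along the chain of partner B the calculation has a bond order of 1.48 for N4-C5, a bond order of 1.39 for C1-C5 and a bond order of 1.45 for C2-C1. Measured against both ends of the path, C2-C8 has made 34% of its change in bond order, and N4-H8 has made 57% of its change in bond order. In the same terms, C8-H8 has made 60% of its change in bond order. Set side by side, at the transition state, N4-H8 is further along than C2-C8, and at the transition state, C2-C8 is less advanced than C8-H8. At the transition state, C8-H8 and N4-H8 are about equally far along. The three forming and breaking bonds have made 50% of their change in bond order on average at the transition state. The blind forecast that the transition state would be central holds: the transition state is central.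

Does charge pass from one partner to the other? The saddle point carries a net charge of -0.01 e on partner A at the transition state and a net charge of 0.01 e on partner B at the transition state. Atom by atom, the methane end has C8 with a charge of -0.54 e at the reactant end of the path and then C8 with a charge of -0.59 e at the transition state. The travelling hydrogen has H8 with a charge of 0.15 e at the reactant end of the path and then H8 with a charge of 0.22 e at the transition state.

What do the frontier orbitals offer? Partner A has the HOMO of partner A at -10.6 eV at B3LYP-D3(BJ)/def2-SVP and the LUMO of partner A at 1.9 eV at B3LYP-D3(BJ)/def2-SVP. Partner B has the HOMO of partner B at -6.8 eV at B3LYP-D3(BJ)/def2-SVP and the LUMO of partner B at -1.3 eV at B3LYP-D3(BJ)/def2-SVP. Across the two partners, the gap from the HOMO of partner A to the LUMO of partner B at B3LYP-D3(BJ)/def2-SVP, 9.3 eV, is larger than the gap from the HOMO of partner B to the LUMO of partner A at B3LYP-D3(BJ)/def2-SVP, 8.8 eV.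

That leaves the price of the step. What follows is electronic energy at M06-2X/def2-TZVP on geometries from B3LYP-D3(BJ)/def2-SVP in the gas phase wherever nothing else is named, with each barrier counted from the separated molecules. What goes into bending the partners into their shapes at the saddle point, and what do they return to each other? The 40.0 kcal/mol of electronic energy to distort partner A, the 25.6 kcal/mol of electronic energy to distort partner B and the electronic interaction energy of -17.4 kcal/mol between them add up to the barrier of 48.2 kcal/mol in electronic energy above the separated molecules at B3LYP-D3(BJ)/def2-SVP in the gas phase.

Does the height stay put under other functionals on the same geometries? In the calculation, keeping the structures of the saddle point and of the minima on both sides as B3LYP-D3(BJ)/def2-SVP gave them, the barrier in electronic energy above the separated molecules in the gas phase is 48.2 kcal/mol at B3LYP-D3(BJ)/def2-SVP, 54.8 kcal/mol at ωB97M-V/def2-TZVP and 53.8 kcal/mol at M06-2X/def2-TZVP. The blind forecast of 62.0 kcal/mol for the barrier in electronic energy above the separated molecules at M06-2X/def2-TZVP//B3LYP-D3(BJ)/def2-SVP in the gas phase lies 8.2 kcal/mol over the calculated value.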